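Methyl member: `CO[C@@:4]12[CH:2]=[CH:6][C@@H:7]([C:10](=O)[O:11]1)[C:9](C)=[CH:3]2>>CO[c:4]1[cH:2][cH:6][cH:7][c:9](C)[cH:3]1.O=[C:10]=[O:11]`

Trifluoromethyl member: `CO[C@:4]12[CH:2]=[CH:6][C@H:7]([C:10](=O)[O:11]1)[C:9](C(F)(F)F)=[CH:3]2>>CO[c:4]1[cH:2][cH:6][cH:7][c:9](C(F)(F)F)[cH:3]1.O=[C:10]=[O:11]`

As drawn, from left to right, either reaction is a retro-Diels-Alder loss of carbon dioxide from the bicyclic adduct of a 2-pyrone and an alkyne.

The single change between the two reactants is the group on C9: a methyl group in the methyl member, a trifluoromethyl group in the trifluoromethyl member. One description of the connectivity serves both members from here on. Note to self, read the skeleton off the labels. Each reactant is a bridged bicycle with C4 and C7 as its bridgeheads, and three bridges join them. One bridge is the C6-C2 double bond. Another is the C9-C3 double bond, with C9 bonded to C7 and C3 bonded to C4. The third is the lactone link, where O11 sits on C4 and the carbonyl carbon C10 sits on C7. C4 also carries a methoxy group.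

As drawn, two bonds break, C7-C10 and C4-O11, and none forms. The bridge made of C10, O11 and the carbonyl oxygen leaves as carbon dioxide, the product common to both members. The remaining ring carbons, C4, C2, C6, C7, C9 and C3, make up the benzene ring of the other product, a methoxybenzene that keeps the varied group on C9.

Now the position of that group. C9 is in neither broken bond, but it is bonded directly to C7, so the group stands next to a reacting atom. C3 separates C9 from C4, the other bridgehead that gives up a bond.

Which barrier is the lower is said only for gaps over 1.0 kcal/mol; both members' barriers are counted from the reactant at its lowest located minimum; the numbers compared are electronic energies in the gas phase; one set of geometries, from B3LYP-D3(BJ)/def2-SVP, serves both levels.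

At B3LYP-D3(BJ)/def2-SVP the barrier is 6.4 kcal/mol for the methyl member and 7.2 kcal/mol for the trifluoromethyl member; at 0.8 kcal/mol apart the two are too close to call.

At B3LYP-D3(BJ)/def2-TZVP one finds a barrier of 4.8 kcal/mol for the methyl member and of 5.9 kcal/mol for the trifluoromethyl member; the gap is 1.1 kcal/mol, and the lower barrier is the methyl member's.

Going from B3LYP-D3(BJ)/def2-SVP to B3LYP-D3(BJ)/def2-TZVP, the barrier of the methyl member moves by -1.6 kcal/mol, that of the trifluoromethyl member by -1.3 kcal/mol; with its sign, as the trifluoromethyl member's barrier less the methyl member's, the gap reads +0.8 kcal/mol and then +1.1 kcal/mol: a move of 0.3 kcal/mol.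

Taking the counted pairs of the class together, 329 pairs of 247 reactions, the same change of level moves a barrier by 1.6 kcal/mol in the median and a pair's gap by 0.2 kcal/mol, sizes without sign; eight of ten gaps move by 0.3 kcal/mol or less; of the 129 pairs with a called gap at B3LYP-D3(BJ)/def2-SVP the order is the same at B3LYP-D3(BJ)/def2-TZVP for 111, the other way round for none and too close to call for 18; this pair is among those counted.

When a further pair of the class is taken up, the gap at B3LYP-D3(BJ)/def2-SVP carries over to B3LYP-D3(BJ)/def2-TZVP as it is, within 0.3 kcal/mol in eight cases of ten; a single barrier is another matter: its median move, 1.6 kcal/mol, is at least twice the gap's, 0.2 kcal/mol; none of these numbers says how accurate either level is.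

This pair's own move of the gap, 0.3 kcal/mol, lies within the 0.3 kcal/mol that covers eight cases of ten; and an order that cannot be called at B3LYP-D3(BJ)/def2-SVP is called at B3LYP-D3(BJ)/def2-TZVP: the lower barrier is the methyl member's.

How often such an estimate holds was counted on some computed cases of the class; for further cases it may hold less often.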